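The bonds to be made in `COC(=O)C[N:1]=[N+:3]=[N-:7].FC(F)(F)[C:2]#[N:5]>>COC(=O)C[n:1]1[n:3][n:7][n:5][c:2]1C(F)(F)F` are N1-C2 and N7-N5. As drawn, from left to right, this step is a 1,3-dipolar cycloaddition of an organic azide to a cyano group. The azide is a chain of three nitrogen atoms, N1, N3 and N7, in which N1 is attached to a methylene carbon, and that carbon is attached to the carbonyl carbon of a methyl ester. N1 and N3 are joined by a double bond, and so are N3 and N7. N3 carries a formal positive charge and N7 a formal negative charge. In the other molecule, C2 is joined to N5 by a triple bond and carries a trifluoromethyl group. The new bond N1-C2 joins one end of the azide chain to the carbon of the cyano group, and the new bond N7-N5 joins the other end to its nitrogen. The product is a five-membered ring of four nitrogen atoms and one carbon, drawn with no formal charges, in which C2-N5 is a ring bond. The methylene carbon on N1 and the trifluoromethyl group on C2 stand on neighbouring ring atoms, while N3, N7 and N5 carry no substituent. No structure was relaxed in a solvent model: each such model acts on the gas-phase geometries as they are; each barrier stands above the separated molecules; every barrier here is an electronic energy at B3LYP-D3(BJ)/def2-SVP. From a conductor-like polarizable continuum model of acetonitrile to the SMD (solvation model based on density) continuum model of acetonitrile this step's barrier goes from 11.6 kcal/mol to 9.9 kcal/mol: a change of -1.7 kcal/mol. Across the 31 steps counted in this class, the median shift of the barrier is -1.6 kcal/mol; eight of ten lie between -1.9 kcal/mol and -1.2 kcal/mol; this step, itself counted, lies within that span. For a further step that belongs to this class, the barrier in the SMD model of acetonitrile is estimated as the one in the conductor-like model of acetonitrile less 1.6 kcal/mol; the margin that goes with the estimate is 0.4 kcal/mol, the span's greatest distance from the median; that margin is on the change of model alone. Taking this step as the case, 11.6 kcal/mol less 1.6 kcal/mol is 10.0 kcal/mol; in the SMD model of acetonitrile the calculation finds 9.9 kcal/mol, so that 0.1 kcal/mol lies between the two, inside the margin; without the 1.6 kcal/mol of the rule the gap is 1.7 kcal/mol.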